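`Cl/[CH:1]=[CH:6]/[CH:7]=[CH2:2].CC(=O)/[CH:4]=[CH:9]/Cl`

Six carbon atoms make up the ring in which every bond of this step changes: C1, C6, C7 and C2 of the chlorodiene `C=C/C=C/Cl`, and C4 and C9 of the chloro enone `CC(=O)/C=C/Cl`. With labels the step is `Cl/[CH:1]=[CH:6]/[CH:7]=[CH2:2].CC(=O)/[CH:4]=[CH:9]/Cl>>CC(=O)[C@H:4]1[CH2:2][CH:7]=[CH:6][C@H:1](Cl)[C@@H:9]1Cl`. What has to happen can be read from the drawing. C2-C4 forms and C1-C9 forms, and these two new bonds tie the ends of the four-carbon chain to the two alkene carbons. C2-C7 drops to a single bond, C6-C1 drops to a single bond, and C4-C9 drops to a single bond. C7-C6 rises to a double bond. The product `CC(=O)[C@H:4]1[CH2:2][CH:7]=[CH:6][C@H:1](Cl)[C@@H:9]1Cl` is a cyclohexene that carries an acetyl group on C4 and one chlorine each on C9 and C1. At the saddle point the reacting atoms form a ring of six, the diene is s-cis and the approach is exo.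

Before any height is quoted, a sceptic asks what exactly is being quoted. Where were the structures found? The saddle point and the minima on both sides were optimised at B3LYP-D3(BJ)/def2-SVP in the gas phase, and every other level is a single point on those structures. The convention is this: unless something else is named, an energy here is an electronic energy at B3LYP-D3(BJ)/def2-SVP in the gas phase, and a barrier is counted from the separated molecules.

How firmly does the barrier stand once the level is exchanged? Which way does each exchange push it, and by how much?

Keep the name of the method and take the other basis set: in electronic energy in the gas phase, the change from B3LYP-D3(BJ)/def2-SVP to B3LYP-D3(BJ)/def2-TZVP//B3LYP-D3(BJ)/def2-SVP raises the barrier, counted from the separated molecules, by 4.0 kcal/mol.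

Next, keep the basis set of the geometries and exchange the method: in electronic energy in the gas phase, the change from B3LYP-D3(BJ)/def2-SVP to ωB97X-D/def2-SVP//B3LYP-D3(BJ)/def2-SVP raises the barrier, counted from the separated molecules, by 5.1 kcal/mol.

Then exchange both at once: in electronic energy in the gas phase, the change from B3LYP-D3(BJ)/def2-SVP to ωB97M-V/def2-TZVP//B3LYP-D3(BJ)/def2-SVP raises the barrier, counted from the separated molecules, by 6.3 kcal/mol.

With the shifts known, what are the heights themselves? At the geometry's own level the calculation finds a barrier in electronic energy above the separated molecules at B3LYP-D3(BJ)/def2-SVP in the gas phase that comes to 11.3 kcal/mol. The second level in the same order yields a barrier in electronic energy above the separated molecules at B3LYP-D3(BJ)/def2-TZVP//B3LYP-D3(BJ)/def2-SVP in the gas phase that comes to 15.3 kcal/mol. The third has a barrier in electronic energy above the separated molecules at ωB97X-D/def2-SVP//B3LYP-D3(BJ)/def2-SVP in the gas phase that comes to 16.4 kcal/mol. For the fourth the single points give a barrier in electronic energy above the separated molecules at ωB97M-V/def2-TZVP//B3LYP-D3(BJ)/def2-SVP in the gas phase that comes to 17.6 kcal/mol.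

And what does the step release between the separate molecules of its two sides? The computed answer at the level of the geometries is a reaction energy of -46.2 kcal/mol in electronic energy between the separate, relaxed molecules of the two sides at B3LYP-D3(BJ)/def2-SVP in the gas phase. Then comes a reaction energy of -38.0 kcal/mol in electronic energy between the separate, relaxed molecules of the two sides at B3LYP-D3(BJ)/def2-TZVP//B3LYP-D3(BJ)/def2-SVP in the gas phase. The third level returns a reaction energy of -52.0 kcal/mol in electronic energy between the separate, relaxed molecules of the two sides at ωB97X-D/def2-SVP//B3LYP-D3(BJ)/def2-SVP in the gas phase. The fourth level completes the set with a reaction energy of -47.1 kcal/mol in electronic energy between the separate, relaxed molecules of the two sides at ωB97M-V/def2-TZVP//B3LYP-D3(BJ)/def2-SVP in the gas phase.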